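`[Pd+:2](<-[OH:4][B-:6](O)([c:3]1ccc(cc1)F)O)(<-[P:5](C(C)(C)C)(C(C)(C)C)C(C)(C)C)[c:1]1cccc2c1C(=O)C(=O)N2Cc1sc2c(cccc2)c1`

The first aryl group is the isatin ring system, bound to Pd2 through C1, and its ring nitrogen carries a benzothiophene unit through a methylene link. The second aryl group is a fluorophenyl ring, bound to B6 through C3. The step is drawn here: `[Pd+:2](<-[OH:4][B-:6](O)([c:3]1ccc(cc1)F)O)(<-[P:5](C(C)(C)C)(C(C)(C)C)C(C)(C)C)[c:1]1cccc2c1C(=O)C(=O)N2Cc1sc2c(cccc2)c1>>[Pd:2](<-[P:5](C(C)(C)C)(C(C)(C)C)C(C)(C)C)(<-[OH:4][B:6](O)O)([c:3]1ccc(F)cc1)[c:1]1c2C(=O)C(N(c2ccc1)Cc1sc2c(cccc2)c1)=O` What happens here is a transmetalation from a bound boronate. Pd2 carries tri-tert-butylphosphine through P5. Beside C1 and P5, the metal also holds the hydroxyl O4 of the boronate. Besides C3, B6 holds O4 and two further hydroxyl groups, and O4 is the atom that ties boron to palladium. C3 already touches Pd2 at the start, though the drawing shows no bond between the two. C3 leaves B6 for Pd2. Both geometries and energies were produced by OrbMol v2, a neural network potential.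

The forecaster, seeing only the drawing, began from the fact that C3 already leaned on Pd2, that no ligand had to leave and that no large rotation was needed, so little reorganisation was called for. It reasoned that an electron-rich boronate faced a cationic, low-coordinate metal made more electrophilic by the electron-poor aryl at C1, while the fluorine on the migrating ring took only a little from its nucleophilicity, and it therefore looked for a small barrier. It placed the cost mainly in losing C3-B6 before palladium held C3 fully, with some strain in the ring of Pd2, O4, B6 and C3. It judged the step clearly downhill, as a charge-separated complex became a neutral diaryl palladium species with a real sigma bond and neutral boric acid, even with C3 ending opposite the phosphine and boric acid only a weak donor at O4. For so exothermic a step it took the saddle to be somewhat early, with the forming bond shortened from a loose contact yet still longer than its final value, and the breaking bond clearly stretched.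

The energies come first. The scale is gas-phase electronic energy, from the starting form, if nothing else is said. The calculation returns a barrier of 5.1 kcal/mol in electronic energy. One initial conformer underlies the barrier. On the barrier in electronic energy the forecaster gave 10.0 kcal/mol, which is 4.9 kcal/mol too high. The thermal correction yields 4.5 kcal/mol as the free energy of activation at 298 K (low modes after Grimme). The end lies 14.1 kcal/mol below the start in electronic energy, and in free energy at 298 K the end lies at -15.2 kcal/mol against the start. For end minus start in electronic energy the forecast was -17.0 kcal/mol, 2.9 kcal/mol too low. The profile also carries a return barrier of 19.2 kcal/mol in electronic energy. The potential imitates ωB97M-V with def2-TZVPD.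

Turning to the bonds that change, the carbon comes first. Pd2-C3 is 2.15 Å at the saddle, against 2.31 Å in the form it leaves and 2.02 Å in the form it reaches. The guess of 2.18 Å for the forming bond at the transition state proved 0.03 Å too long. C3-B6 passes from 1.66 Å in the form it leaves to 1.94 Å at the saddle point. On the breaking bond at the transition state the forecaster said 1.85 Å, which is 0.09 Å too short. The boron centre gives the next pair of readings. In the form it leaves B6-O4 is 1.58 Å, at the saddle point 1.49 Å, in the form it reaches 1.40 Å, and the sum of the three oxygen-boron-oxygen angles at B6 reads 341° in the transition state, against 330° in the form it leaves and 360° in the form it reaches. The remaining readings concern the metal. Pd2-C1 is 1.96 Å at all three points. At the transition state C3 stands opposite P5, and O4 opposite C1. At the saddle point the angle P5-Pd2-C3 is 175°, in the form it reaches 171°. No further arrangement of the groups round palladium was computed.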